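Student: Which bonds have to be made and broken in `C[Si-:4](C)[S@H+:9]C1(c2cccc(Cl)c2)CC1>>C[SiH:4](C)[S:9]C1(c2cccc(Cl)c2)CC1`?

As drawn, from left to right, this step is a shift of a hydrogen from sulfur to silicon in the Lewis adduct of a silylene with a single thiol molecule, the second half of the insertion into the S-H bond, computed in the gas phase.

Two bonds are involved, one on each side of the ledger. Si4-H9 forms, and it is a new bond on the product side. S9-H9 breaks, and it is gone from the product side. Atom H9 is bonded to sulfur on the left and to silicon on the right.

Now take each side as a molecule. The left side is a single molecule with two formal charges: Si4 carries the negative charge and S9 carries the positive charge, and these two charges cancel over the whole molecule. The right side is also a single molecule, an isomer of the left one, and it carries no formal charge on any atom. As drawn, Si4 has three bonds on the left and four on the right, while S9 has three bonds on the left and two on the right.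

Two methyl groups sit on Si4. The carbon attached to S9 belongs to a three-membered ring, and that ring carbon also bears a phenyl ring with a chlorine atom in the meta position.

A reaction energy here is the product side's energy less the reactant side's, taken between the reactant and the product, each at its lowest located minimum; geometries, harmonic frequencies and energies are all computed at B3LYP-D3(BJ)/def2-SVP in the gas phase; the class is one in which one molecule becomes another; free energies are for ideal gases at 298.15 K, each species at 1 atm; the entropy term of a correction is minus that temperature times the change of entropy, so a loss of entropy gives it a plus sign. This step's reaction energy: -53.5 kcal/mol in electronic energy, -52.5 kcal/mol in free energy; the correction is +1.0 kcal/mol. By itself the entropy term is +0.4 kcal/mol: no molecule is gained or lost, so almost none of the free motion becomes vibration, or vibration free motion; the rest of the correction, +0.6 kcal/mol, is zero-point energy and thermal enthalpy. Taking every class together, over 17,607 computed steps in which one molecule becomes another, none larger than 26 non-hydrogen atoms, the median correction is +0.1 kcal/mol, four in five from -1.6 kcal/mol to +3.1 kcal/mol; for any such step of a class not counted here the rule by the count of molecules lets the electronic reaction energy stand as the estimate; margin 3.0 kcal/mol. Counting this class alone, 141 steps give a median correction of +1.3 kcal/mol, four in five between +0.5 kcal/mol and +2.2 kcal/mol; this step's own correction lies inside that range. With the class known, add 1.3 kcal/mol to a further step's electronic reaction energy to get the one in free energy, with a margin of 0.9 kcal/mol, and at least four in five of the counted corrections lie that near the median; it is the correction's spread that the margin measures: how accurate the reaction energy is at this level is another matter; 0.9 kcal/mol on a median correction of 1.3 kcal/mol: more than half: what the class adds for a further step is the direction of the correction more than a number. This step by the count of molecules: -53.5 kcal/mol unchanged, against -52.5 kcal/mol from the calculation, a gap of 1.0 kcal/mol, inside the count's margin of 3.0 kcal/mol. By the class's median, -53.5 kcal/mol plus 1.3 kcal/mol, the estimate for this step is -52.2 kcal/mol: a gap of 0.3 kcal/mol to the computed -52.5 kcal/mol, inside the class's margin of 0.9 kcal/mol; on this step the class's rule is the closer of the two.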